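`Clc1ccccc1[C@@H:8]1[CH:1]=[CH:2][O:3]1>>Clc1ccccc1/[CH:8]=[CH:1]/[CH:2]=[O:3]`

`C[Si](C)(C)[C@H:8]1[CH:1]=[CH:2][O:3]1>>C[Si](C)(C)/[CH:8]=[CH:1]/[CH:2]=[O:3]`

The two reactions drawn here belong to one class: read from left to right, each is a four-electron ring opening of a 2H-oxete.

One substituent separates the two structures: the 2-chlorophenyl member carries a 2-chlorophenyl group at the position where the trimethylsilyl member carries a trimethylsilyl group. Each reactant is an unsaturated four-membered ring holding one oxygen atom, one saturated carbon and two carbons joined by a double bond. The ring atoms are C8, C1, C2 and O3, with the double bond between C1 and C2 and with O3 bridging C2 and C8. C8 is the saturated ring carbon and a stereocentre, bearing one hydrogen and the varied group. In both reactions one bond breaks, O3-C8, and this opens the ring. No bond forms between atoms that were unconnected in the reactant. In the same step, C1-C8 rises to a double bond, C2-C1 drops to a single bond and O3-C2 rises to a double bond. The varied group sits directly on C8, an atom that loses its bond to O3. In the 2-chlorophenyl member a benzene ring carbon is attached to C8, with chlorine on the neighbouring ring carbon; in the trimethylsilyl member a silicon atom bearing three methyl groups is attached there. Each product is an open-chain unsaturated aldehyde with C2 as its carbonyl carbon; its carbon-carbon double bond is drawn trans, and the varied group stays on C8.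

The numbers compared are electronic energies at B3LYP-D3(BJ)/def2-SVP; the two barriers have the same kind of zero: the reactant at its lowest located minimum; a gap is called only where it is larger than 1.0 kcal/mol; the energies in both media rest on the geometries optimised in the gas phase.

The barriers in the gas phase are 18.5 kcal/mol for the 2-chlorophenyl member and 25.4 kcal/mol for the trimethylsilyl member; the 2-chlorophenyl member's is the lower by 6.9 kcal/mol.

In a conductor-like polarizable continuum model of acetonitrile the barrier is 16.4 kcal/mol for the 2-chlorophenyl member and 24.1 kcal/mol for the trimethylsilyl member: the 2-chlorophenyl member has the lower barrier, by 7.7 kcal/mol.

The 2-chlorophenyl member's barrier moves by -2.1 kcal/mol from the gas phase to the conductor-like model of acetonitrile, the trimethylsilyl member's by -1.3 kcal/mol; the gap between the two, counted as the trimethylsilyl member's barrier less the 2-chlorophenyl member's, changes from +6.9 kcal/mol to +7.7 kcal/mol, by 0.8 kcal/mol.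

Across 368 counted pairs of 264 reactions in this class, barriers move by 1.8 kcal/mol in the median, gaps by 0.4 kcal/mol, each taken without its sign; in eight of ten pairs the gap moves by 0.9 kcal/mol at most; among the 296 pairs with a called gap in the gas phase the order is the same in the conductor-like model of acetonitrile for 287, the other way round for none and too close to call for 9; this pair is among those counted.

Should a further pair of this class come up, the estimate of the gap in the conductor-like model of acetonitrile is the gap in the gas phase, to within 0.9 kcal/mol in eight cases of ten; the barriers themselves move at least twice as far: 1.8 kcal/mol in the median against 0.4 kcal/mol; these numbers are on the change of medium alone, not on how true the continuum model is.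

The gap of this pair moves by 0.8 kcal/mol, which lies within the 0.9 kcal/mol that covers eight cases of ten; the 2-chlorophenyl member has the lower barrier in the gas phase and in the conductor-like model of acetonitrile alike: the order holds.

How often such an estimate holds was counted on some computed cases of the class; for further cases it may hold less often.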